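How high is the barrier when this alcohol meets this imine, and how far does the number differ from one level of theory to the next?

Begin with the drawing: `FC(F)[CH2:4][OH:6].C[C:5](C)=[N:1]CC#N>>FC(F)[CH:4]=[O:6].C[CH:5](C)[NH:1]CC#N`. C4 carries the oxygen O6 with its hydrogen H6, plus two hydrogens of its own, one of them H4, and its neighbour is a carbon bearing two fluorines. C5 carries two methyl groups and a double bond to N1, and N1 carries a methylene group that ends in the cyano group.

As drawn, from left to right, this step is an uncatalysed transfer of two hydrogens from an alcohol to an imine.

Reading the two sides against each other, two bonds form, H4-C5 and H6-N1, and two break, H4-C4 and O6-H6. As drawn, C4-O6 rises to a double bond and C5-N1 drops to a single bond.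

The saddle point and the minima on both sides were optimised at B3LYP-D3(BJ)/def2-SVP, and each other level here is a single point on those geometries. What does the geometry's own level give, and what does each of the others give?

Unless something else is named, an energy here is an electronic energy at B3LYP-D3(BJ)/def2-SVP in the gas phase and a barrier is counted from the separated molecules. The calculation gives this step a barrier of 18.1 kcal/mol at B3LYP-D3(BJ)/def2-SVP in the gas phase, in electronic energy, above the separated molecules. Alongside it stands a reaction energy of 2.0 kcal/mol at B3LYP-D3(BJ)/def2-SVP in the gas phase, in electronic energy, between the separate, relaxed molecules of the two sides.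

Now keep the functional and change the basis set. On those geometries the step has a barrier of 21.0 kcal/mol at B3LYP-D3(BJ)/6-31G(d)//B3LYP-D3(BJ)/def2-SVP in the gas phase, in electronic energy, above the separated molecules. With it comes a reaction energy of 1.9 kcal/mol at B3LYP-D3(BJ)/6-31G(d)//B3LYP-D3(BJ)/def2-SVP in the gas phase, in electronic energy, between the separate, relaxed molecules of the two sides. In electronic energy in the gas phase, the change from B3LYP-D3(BJ)/def2-SVP to B3LYP-D3(BJ)/6-31G(d)//B3LYP-D3(BJ)/def2-SVP raises the barrier, counted from the separated molecules, by 2.9 kcal/mol.

On the same basis set, the next name is B3LYP/6-31G(d). Here the step shows a barrier of 28.8 kcal/mol at B3LYP/6-31G(d)//B3LYP-D3(BJ)/def2-SVP in the gas phase, in electronic energy, above the separated molecules. The two sides are separated by a reaction energy of 2.1 kcal/mol at B3LYP/6-31G(d)//B3LYP-D3(BJ)/def2-SVP in the gas phase, in electronic energy, between the separate, relaxed molecules of the two sides. In electronic energy in the gas phase, the change from B3LYP-D3(BJ)/def2-SVP to B3LYP/6-31G(d)//B3LYP-D3(BJ)/def2-SVP raises the barrier, counted from the separated molecules, by 10.7 kcal/mol.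

Then comes another functional, ωB97X-D/def2-SVP, on the basis set of the geometry's level. On the same geometries it yields a barrier of 22.4 kcal/mol at ωB97X-D/def2-SVP//B3LYP-D3(BJ)/def2-SVP in the gas phase, in electronic energy, above the separated molecules. For the two sides it yields a reaction energy of 1.1 kcal/mol at ωB97X-D/def2-SVP//B3LYP-D3(BJ)/def2-SVP in the gas phase, in electronic energy, between the separate, relaxed molecules of the two sides. In electronic energy in the gas phase, the change from B3LYP-D3(BJ)/def2-SVP to ωB97X-D/def2-SVP//B3LYP-D3(BJ)/def2-SVP raises the barrier, counted from the separated molecules, by 4.3 kcal/mol.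

That functional now moves to a new basis set, in ωB97X-D/6-311+G(d,p). The step has a barrier of 27.3 kcal/mol at ωB97X-D/6-311+G(d,p)//B3LYP-D3(BJ)/def2-SVP in the gas phase, in electronic energy, above the separated molecules. Beside that stands a reaction energy of 2.8 kcal/mol at ωB97X-D/6-311+G(d,p)//B3LYP-D3(BJ)/def2-SVP in the gas phase, in electronic energy, between the separate, relaxed molecules of the two sides. In electronic energy in the gas phase, the change from B3LYP-D3(BJ)/def2-SVP to ωB97X-D/6-311+G(d,p)//B3LYP-D3(BJ)/def2-SVP raises the barrier, counted from the separated molecules, by 9.2 kcal/mol.

One functional remains, on that same basis set: M06-2X/6-311+G(d,p). On those geometries the step comes to a barrier of 29.9 kcal/mol at M06-2X/6-311+G(d,p)//B3LYP-D3(BJ)/def2-SVP in the gas phase, in electronic energy, above the separated molecules. Its partner is a reaction energy of 5.0 kcal/mol at M06-2X/6-311+G(d,p)//B3LYP-D3(BJ)/def2-SVP in the gas phase, in electronic energy, between the separate, relaxed molecules of the two sides. In electronic energy in the gas phase, the change from B3LYP-D3(BJ)/def2-SVP to M06-2X/6-311+G(d,p)//B3LYP-D3(BJ)/def2-SVP raises the barrier, counted from the separated molecules, by 11.8 kcal/mol.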